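`CC(=O)[C:1]#[N+:2][O-:7].C/[CH:8]=[CH:6]/CO`

Let us put the bonds on the board. C1-C6 forms and O7-C8 forms; these are the two new bonds, and nothing is broken outright. The partners are `CC(=O)[C:1]#[N+:2][O-:7]` and `C/[CH:8]=[CH:6]/CO`. In the one we have a chain of three atoms, C1, N2 and O7, with a formal positive charge on N2 and a formal negative charge on O7, and an acetyl group on C1. In the other we have the double bond between C6 and C8, with a hydroxymethyl group on C6 and a methyl group on C8.

Now the product, `CC(=O)[C:1]1=[N:2][O:7][C@H:8](C)[C@H:6]1CO`. C1 is joined to C6 and O7 is joined to C8, so a ring closes, and as drawn it has five members. Within it, C1-N2 drops to a double bond, and C6-C8 drops to a single bond. The acetyl group, the hydroxymethyl group and the methyl group all stay where they were.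

What do we want to know? Where along the path does the transition state lie? How high is it? How long are the two new bonds there, and what are their bond orders? And do all these changes happen in a single sweep, or is there a pause somewhere?

We need two conventions on the board. For the bonds: by bond order is meant the Wiberg bond order in the IAO basis, by charge the IAO charge. For the energies: barriers are counted from the complex of the two partners; unless something else is named they are given in electronic energy, in the gas phase, at B3LYP-D3(BJ)/def2-SVP.

We start with the overall shape of the path, where along the path the bonds change in one stage. Next we locate the top, and here the transition state comes at 25% of the stretch of the path in which the bonds change. As for its character, judged by how far the bond changes have come, the transition state is early.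

At that point we look at the two gaps that have to close, carbon to carbon on one side and oxygen to carbon on the other, and at the energy. The calculation finds that at 25% of the stretch of the path in which the bonds change the electronic energy at B3LYP-D3(BJ)/def2-SVP in the gas phase is 12.1 kcal/mol above the complex of the two partners, with C1-C6 at 2.29 Å (bond order 0.25), O7-C8 at 2.51 Å (0.15). The reacting atoms there form a ring of five atoms.

So the climb along this path is a barrier in electronic energy above the complex of the two partners at B3LYP-D3(BJ)/def2-SVP in the gas phase that comes to 12.1 kcal/mol. On the same geometries, the second method yields a barrier in electronic energy above the complex of the two partners at ωB97M-V/def2-TZVP//B3LYP-D3(BJ)/def2-SVP in the gas phase that comes to 15.7 kcal/mol.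

For each new bond we can ask where on the path its change reaches the midpoint. On the carbon side, C1-C6 is half changed at 42% of the stretch of the path in which the bonds change. On the oxygen side, O7-C8 is half changed at 56% of that stretch.

What remains is the far end of the stretch. There we look once again at the same two distances, now as ring bonds, and at how the energy stands against our starting complex. In the computed path, at 100% of the stretch of the path in which the bonds change the electronic energy at B3LYP-D3(BJ)/def2-SVP in the gas phase is 38.8 kcal/mol below the complex of the two partners, with C1-C6 at 1.54 Å (bond order 0.97), O7-C8 at 1.62 Å (0.81).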